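The reactant end of the path holds two molecules, the sulfine `CC(C)=[S+][O-]` and the alkyne `CC#CC(F)(F)F`, and the whole step with its atom labels reads `C[C:7](C)=[S+:4][O-:3].C[C:8]#[C:2]C(F)(F)F>>C[C:7]1(C)[S:4][O:3][C:8](C)=[C:2]1C(F)(F)F`. As drawn, from left to right, this step is a 1,3-dipolar cycloaddition of a sulfine (a thiocarbonyl oxide) to an alkyne.

In the sulfine, C7 carries two methyl groups and is double-bonded to S4. S4 bears a formal positive charge and is singly bonded to O3, which bears a formal negative charge. These three atoms form a chain, with C7 and O3 at its two ends. In the alkyne, C8 and C2 are joined by a triple bond; C8 carries a methyl group and C2 a trifluoromethyl group. The two alkyne carbons thus carry different groups, and the drawn product pairs C7 with the carbon bearing the trifluoromethyl group and O3 with the carbon bearing the methyl group.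

The drawn product has a ring of five members, running C7, S4, O3, C8, C2 and back to C7, and it carries no formal charges. Two bonds form, C7-C2 and O3-C8. C7-S4 drops to a single bond. As drawn, the triple bond C2-C8 becomes a double bond.

Several things are open. Where along the path does the transition state lie, and how high does it stand? Do C7-C2 and O3-C8 change together or one after the other? How many stages does the path have? And what energy separates the two ends of the path?

The numbers that answer these questions rest on two conventions. Here barriers are counted from the complex of the two partners; unless something else is named they are given in electronic energy, in the gas phase, at B3LYP-D3(BJ)/def2-SVP. Along the way, by bond order is meant the Wiberg bond order in the IAO basis, by charge the IAO charge.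

The thing to look at in the molecule is the pair of contacts between C7 and C2 and between O3 and C8, the atoms that the drawn product joins. For these two pairs, 2% into the stretch of the path in which the bonds change, the electronic energy at B3LYP-D3(BJ)/def2-SVP in the gas phase stands at 11.9 kcal/mol above the complex of the two partners; C7-C2 is 2.73 Å long (bond order 0.05), O3-C8 is 2.50 Å long (0.07).

The next place to look is the top of the energy profile. The transition state comes at 39% of the stretch of the path in which the bonds change. Judged by how far the bond changes have come, the transition state is early. At this saddle point the calculation finds a barrier of 20.4 kcal/mol in electronic energy above the complex of the two partners at B3LYP-D3(BJ)/def2-SVP in the gas phase. Beside it stands a barrier of 26.4 kcal/mol in electronic energy above the complex of the two partners at ωB97M-V/def2-TZVP//B3LYP-D3(BJ)/def2-SVP in the gas phase.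

Beyond the saddle point, attention turns to the progress of the two new bonds. C7-C2 is half changed at 53% of the stretch of the path in which the bonds change, and O3-C8 is half changed at 55% of that stretch. The path has a single stage.

One further place on the path remains to be examined, with the same two distances and the same two bond orders in view. 76% into the stretch of the path in which the bonds change, the electronic energy at B3LYP-D3(BJ)/def2-SVP in the gas phase stands at 6.1 kcal/mol below the complex of the two partners; C7-C2 is 1.92 Å long (bond order 0.78), O3-C8 is 1.62 Å long (0.85). The point at 76% of that stretch is not the path's end: its energy stands 46.1 kcal/mol above the minimum at the product end of the path. Over the whole step the calculation gives a reaction energy of -52.2 kcal/mol in electronic energy between the minima at the two ends of the path at B3LYP-D3(BJ)/def2-SVP in the gas phase. A basis as small as def2-SVP describes oxidised sulfur poorly. On the same geometries the more reliable ωB97M-V/def2-TZVP gives this step a reaction energy of -45.1 kcal/mol.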